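Which number do I quote as the barrier of this step, when one saddle point seems to come with several?

Let us start with the drawing, and take it slowly: `CCC(=O)/[CH:5]=[CH:3]\C.C1CC1[C:9](=[O:10])[O:7][OH:6]>>CCC(=O)[C@H:5]1[C@@H:3](C)[O:6]1.C1CC1[C:9]([OH:10])=[O:7]`. On the left, C3 and C5 are joined by a double bond. C3 carries a methyl group, and C5 carries a carbonyl group whose carbon also bears an ethyl group. In the other molecule, O6 is bonded to H6 and to O7. O7 is bonded to C9, and C9 carries the doubly bonded O10 and a cyclopropyl group.

Now compare the two sides. C3-O6 and C5-O6 form, so O6 ends up bridging C3 and C5, and C3-C5 drops to a single bond. O6-O7 and O6-H6 break, and H6-O10 forms. C9-O10 drops to a single bond, while O7-C9 rises to a double bond.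

The step drawn here, read from left to right, is an epoxidation of an alkene by a peracid (the Prilezhaev reaction).

So there is one saddle point between these two sides. From which starting point do we count up to it? And what happens to the number when the method changes while the structures stay put?

Let us fix a convention to begin with: unless something else is named, barriers are counted from the separated molecules and given in electronic energy, in the gas phase, at ωB97M-V/def2-TZVP//B3LYP-D3(BJ)/def2-SVP. For this step the calculation gives a 25.7 kcal/mol barrier in electronic energy above the separated molecules at ωB97M-V/def2-TZVP//B3LYP-D3(BJ)/def2-SVP in the gas phase.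

But the two molecules also form a complex, and that minimum at the reactant end of the path is a starting point of its own. Seen from there, the same saddle point stands at a 31.6 kcal/mol barrier in electronic energy above the complex of the two partners at ωB97M-V/def2-TZVP//B3LYP-D3(BJ)/def2-SVP in the gas phase.

How far apart do the two zeros lie on the level that produced the geometries? Counted from the complex of the two partners the barrier in electronic energy at B3LYP-D3(BJ)/def2-SVP in the gas phase is 8.7 kcal/mol higher than counted from the separated molecules. The depth of the complex is no sharp number here: in a double-zeta basis close partners borrow each other's basis functions, and that lowers both the complex and the transition state by a few kcal/mol against the separated molecules.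

Now take the second question, and keep the structures exactly as they are. Level after level on the same structures (the saddle point and the minima on both sides, from B3LYP-D3(BJ)/def2-SVP), the barrier in electronic energy above the separated molecules in the gas phase reads 13.1 kcal/mol at B3LYP-D3(BJ)/def2-SVP, 17.9 kcal/mol at B3LYP/6-31G(d), 26.9 kcal/mol at M06-2X/6-31G(d), 25.6 kcal/mol at ωB97X-D/def2-TZVP and 25.7 kcal/mol at ωB97M-V/def2-TZVP.

You can also read each method against the one that produced the geometries. To begin, with B3LYP-D3(BJ)/def2-SVP as the reference, B3LYP/6-31G(d)//B3LYP-D3(BJ)/def2-SVP gives a barrier, counted from the separated molecules, that is 4.8 kcal/mol higher, in electronic energy in the gas phase. Next, with B3LYP-D3(BJ)/def2-SVP as the reference, M06-2X/6-31G(d)//B3LYP-D3(BJ)/def2-SVP gives a barrier, counted from the separated molecules, that is 13.8 kcal/mol higher, in electronic energy in the gas phase. Then, with B3LYP-D3(BJ)/def2-SVP as the reference, ωB97X-D/def2-TZVP//B3LYP-D3(BJ)/def2-SVP gives a barrier, counted from the separated molecules, that is 12.5 kcal/mol higher, in electronic energy in the gas phase.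

That leaves one question: where does the step lead?

The step shows a -46.5 kcal/mol reaction energy in electronic energy between the minima at the two ends of the path at B3LYP-D3(BJ)/def2-SVP in the gas phase.

It has a -47.3 kcal/mol reaction energy in electronic energy between the minima at the two ends of the path at ωB97M-V/def2-TZVP//B3LYP-D3(BJ)/def2-SVP in the gas phase.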